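`C[C:9]#[CH:5].C1CCC([S:8][OH:2])C1>>C/[CH:9]=[CH:5]/[S@:8](C1CCCC1)=[O:2]` and `C[C:9]#[CH:5].CC(C)[S:8][OH:2]>>CC(C)[S@:8](/[CH:5]=[CH:9]/C)=[O:2]`.

The two reactions shown share their class: either one, taken from left to right as drawn, is a syn addition of a sulfenic acid to an alkyne over five centres, giving the vinyl sulfoxide.

Same in both reactions: the left-hand side holds one alkyne, C9 triple-bonded to C5, with a methyl group on C9 and a hydrogen on C5. Beside it stands a sulfenic acid with the chain S8, O2, H2. The right-hand side of each member is one molecule, a vinyl sulfoxide. New on the right, for both members: the bonds C9-H2 and C5-S8. Gone on the right: O2-H2. C9-C5 is drawn triple on the left and double on the right, and the link between sulfur and oxygen is drawn single on the left and double on the right. On the right, C9 carries its methyl group and the former H2; C5 carries S8 and its own hydrogen. The one changed group stands on S8. In the cyclopentyl member it is a cyclopentyl group, a five-membered carbon ring joined to S8 through one ring carbon. In the isopropyl member it is an isopropyl group, joined to S8 through its central carbon, which carries two methyl groups. On both sides of each reaction, in the sulfenic acid and in the vinyl sulfoxide, that group is bonded directly to S8, an atom whose bonds change.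

One definition serves both members: right-hand side less left-hand side, taken between the separate, relaxed molecules of the two sides; the same structures, those optimised at B3LYP-D3(BJ)/def2-SVP, are used at both levels; what is compared throughout is the electronic reaction energy in the gas phase; lower means further towards the negative; at 1.0 kcal/mol or less apart, two reaction energies are too close to call.

For the reaction energy at B3LYP-D3(BJ)/def2-SVP the calculation returns -27.7 kcal/mol for the cyclopentyl member and -26.1 kcal/mol for the isopropyl member, so that the cyclopentyl member lies 1.6 kcal/mol lower.

At ωB97M-V/def2-TZVP the cyclopentyl member shows a reaction energy of -30.7 kcal/mol, the isopropyl member one of -30.2 kcal/mol, 0.5 kcal/mol from each other: no lower member is named.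

The difference, the isopropyl member's reaction energy less the cyclopentyl member's, is itself a reaction energy: that of a formal exchange, the isopropyl member's reaction run forwards and the cyclopentyl member's run backwards.

The step from B3LYP-D3(BJ)/def2-SVP to ωB97M-V/def2-TZVP changes the reaction energy of the cyclopentyl member by -3.0 kcal/mol and that of the isopropyl member by -4.1 kcal/mol; the difference reads +1.6 kcal/mol at B3LYP-D3(BJ)/def2-SVP and +0.5 kcal/mol at ωB97M-V/def2-TZVP and so changes by 1.1 kcal/mol.

From 200 reactions of this class 279 pairs were formed and counted: one reaction energy shifts by 4.4 kcal/mol and a pair's difference by 0.6 kcal/mol (median sizes); in eight pairs out of ten the difference changes by 1.4 kcal/mol at most; for the 191 pairs that can be ranked at B3LYP-D3(BJ)/def2-SVP, the ranking at ωB97M-V/def2-TZVP is the same in 159, reversed in none and too close to call in 32; the pairs counted for the class include this pair.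

For one more pair from the class, no correction is applied: the difference at B3LYP-D3(BJ)/def2-SVP is taken over at ωB97M-V/def2-TZVP, and eight times out of ten that misses by 1.4 kcal/mol or less; of the 191 ranked pairs the ranking survives in 159; a difference changes by 0.6 kcal/mol in the median, a reaction energy on its own shifts by 4.4 kcal/mol: at least twice as much; the accuracy of either level is not what these counts test.

Carried over unchanged, this pair's difference would be off by 1.1 kcal/mol, within the 1.4 kcal/mol allowed; at B3LYP-D3(BJ)/def2-SVP the lower reaction energy belongs to the cyclopentyl member; at ωB97M-V/def2-TZVP the call is too close.

How often such an estimate holds was counted on some computed cases of the class; for further cases it may hold less often.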